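`CS(=O)(=O)[N:5]=[N+:7]=[N-:1].CC(=O)[C:9](C)=[CH2:6]`

Question: how high is the barrier of the step below, and on which choices does that number depend?

The bonds change in a ring of five atoms, N5, N7, N1, C6 and C9, in the reaction `CS(=O)(=O)[N:5]=[N+:7]=[N-:1].CC(=O)[C:9](C)=[CH2:6]>>CC(=O)[C@:9]1(C)[N:5](S(C)(=O)=O)[N:7]=[N:1][CH2:6]1`. As drawn, from left to right, this step is a 1,3-dipolar cycloaddition of an azide to an alkene. N5 carries the methanesulfonyl group, C9 carries a methyl and an acetyl group, and C6 is a methylene end. N5-C9 and N1-C6 are the new bonds. C9-C6 drops to a single bond, and N5-N7 drops to a single bond.

How high is the saddle point on the way to this ring? Which kind of energy is being quoted, and where does the count start? What follows is electronic energy at ωB97M-V/def2-TZVP on geometries from B3LYP-D3(BJ)/def2-SVP in the gas phase, with each barrier counted from the separated molecules, wherever nothing else is named. On this footing, the calculation finds a barrier that comes to 16.7 kcal/mol in electronic energy above the separated molecules at ωB97M-V/def2-TZVP//B3LYP-D3(BJ)/def2-SVP in the gas phase.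

The kinds of energy come next, one at a time. With the vibrations' zero-point term included, the step has a barrier that comes to 18.0 kcal/mol in electronic energy with zero-point energy above the separated molecules at ωB97M-V/def2-TZVP//B3LYP-D3(BJ)/def2-SVP in the gas phase. Enthalpy gives a barrier that comes to 17.2 kcal/mol in enthalpy above the separated molecules at ωB97M-V/def2-TZVP//B3LYP-D3(BJ)/def2-SVP in the gas phase. Free energy gives a barrier that comes to 32.2 kcal/mol in free energy (harmonic, 1 atm) above the separated molecules at ωB97M-V/def2-TZVP//B3LYP-D3(BJ)/def2-SVP in the gas phase.

The treatment of low modes after Grimme gives each vibration an entropy between that of a harmonic oscillator and that of a free rotor, closer to the rotor the softer the vibration, while zero-point energy and enthalpy stay harmonic. This treatment gives a barrier that comes to 32.3 kcal/mol in free energy (low modes after Grimme, 1 atm) above the separated molecules at ωB97M-V/def2-TZVP//B3LYP-D3(BJ)/def2-SVP in the gas phase. Now the standard state changes. The harmonic treatment then gives a barrier that comes to 30.3 kcal/mol in free energy (harmonic, 1 M) above the separated molecules at ωB97M-V/def2-TZVP//B3LYP-D3(BJ)/def2-SVP in the gas phase. The treatment after Grimme gives a barrier that comes to 30.4 kcal/mol in free energy (low modes after Grimme, 1 M) above the separated molecules at ωB97M-V/def2-TZVP//B3LYP-D3(BJ)/def2-SVP in the gas phase.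

Where else can the count start? The two partners also form a complex at the reactant end of the path, and this minimum is a starting point of its own. From there, the computed step has a barrier that comes to 22.8 kcal/mol in electronic energy above the complex of the two partners at ωB97M-V/def2-TZVP//B3LYP-D3(BJ)/def2-SVP in the gas phase. Free energy from the same minimum gives a barrier that comes to 26.2 kcal/mol in free energy (harmonic, 1 atm) above the complex of the two partners at ωB97M-V/def2-TZVP//B3LYP-D3(BJ)/def2-SVP in the gas phase. How far apart do the two zeros lie? Counted from the complex of the two partners the barrier in electronic energy at B3LYP-D3(BJ)/def2-SVP in the gas phase is 9.8 kcal/mol higher than counted from the separated molecules. The depth of the complex is no sharp number here: in a double-zeta basis close partners borrow each other's basis functions, and that lowers both the complex and the transition state by a few kcal/mol against the separated molecules.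

The path ends at the five-membered ring `CC(=O)[C@@]1(C)CN=NN1S(C)(=O)=O`. The step has a -17.7 kcal/mol reaction energy in electronic energy between the minima at the two ends of the path at B3LYP-D3(BJ)/def2-SVP in the gas phase. The path has a -22.5 kcal/mol reaction energy in electronic energy between the minima at the two ends of the path at ωB97M-V/def2-TZVP//B3LYP-D3(BJ)/def2-SVP in the gas phase.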